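Look at the two molecules as drawn before you think of any energy. In `Fc1ccc([C:5]#[N+:6][O-:1])cc1` the carbon C5 carries the fluorophenyl ring and is tied to N6, which bears the formal positive charge, and N6 is tied to O1, which bears the negative one. In `C[C:7]#[C:3]CO` the alkyne carbon C7 carries a methyl group and C3 carries the hydroxymethyl group. What has to happen? C5-C3 forms and O1-C7 forms, and the product `C[c:7]1[o:1][n:6][c:5](-c2ccc(F)cc2)[c:3]1CO` is a ring of five atoms with the aryl group on C5.

How would you size this up with no computer at hand? The forecaster reasoned that the two pi bonds given up are traded for two sigma bonds and a stabilised heterocycle, so that the step should release a great deal of energy. It reasoned that the aryl group steadies the dipole and that the fluorine should change little. The forecaster thought that an internal alkyne with two alkyl-type groups should react more slowly than a terminal one. It thought that this orientation should be the less favourable of the two, and it expected a middling barrier.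

Now you need a convention: energies are given in electronic energy at ωB97M-V/def2-TZVP//B3LYP-D3(BJ)/def2-SVP in the gas phase, unless something else is named, and a barrier is counted from the separated molecules. On the height of the saddle point, the blind forecast of 15.0 kcal/mol for the barrier in electronic energy above the separated molecules at ωB97M-V/def2-TZVP//B3LYP-D3(BJ)/def2-SVP in the gas phase was 0.2 kcal/mol too high, which counts as a hit. The blind forecast of -66.0 kcal/mol for the reaction energy in electronic energy between the separate, relaxed molecules of the two sides at ωB97M-V/def2-TZVP//B3LYP-D3(BJ)/def2-SVP in the gas phase was 20.1 kcal/mol too high.

Which number is "the barrier", then? Start from the bare electronic value and change the kind of energy. With the vibrational ground state counted in, going from electronic energy to electronic energy with zero-point energy at B3LYP-D3(BJ)/def2-SVP in the gas phase moves the barrier, counted from the separated molecules, by 0.6 kcal/mol, which counts as about the same. Then the enthalpy: going from electronic energy to enthalpy at B3LYP-D3(BJ)/def2-SVP in the gas phase moves the barrier, counted from the separated molecules, by 0.2 kcal/mol, which counts as about the same. Now turn to the free energy, where going from electronic energy to free energy (harmonic, 1 atm) at B3LYP-D3(BJ)/def2-SVP in the gas phase raises the barrier, counted from the separated molecules, by 13.3 kcal/mol. What is the treatment of low modes after Grimme? Each vibration's entropy is placed between that of a harmonic oscillator and that of a free rotor, the softer the vibration the closer to the rotor, while zero-point energy and enthalpy stay harmonic. With that treatment, going from electronic energy to free energy (low modes after Grimme, 1 atm) at B3LYP-D3(BJ)/def2-SVP in the gas phase raises the barrier, counted from the separated molecules, by 13.8 kcal/mol. Change the standard state and the same saddle point shows a 26.2 kcal/mol barrier in free energy (harmonic, 1 M) above the separated molecules at ωB97M-V/def2-TZVP//B3LYP-D3(BJ)/def2-SVP in the gas phase.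

What do other levels make of the same geometries? Side by side, keeping the structures of the saddle point and of the minima on both sides as B3LYP-D3(BJ)/def2-SVP gave them, the barrier in electronic energy above the separated molecules in the gas phase is 11.1 kcal/mol at B3LYP-D3(BJ)/def2-SVP, 9.0 kcal/mol at B3LYP-D3(BJ)/6-31G(d), 13.6 kcal/mol at B3LYP-D3(BJ)/def2-TZVP, 17.3 kcal/mol at ωB97X-D/def2-TZVP and 14.8 kcal/mol at ωB97M-V/def2-TZVP. Last comes the medium. For the polar continuum, going from the gas phase to the SMD (solvation model based on density) continuum model of acetonitrile at B3LYP-D3(BJ)/def2-SVP, in electronic energy, raises the barrier, counted from the separated molecules, by 2.2 kcal/mol. For the other one, going from the gas phase to the SMD (solvation model based on density) continuum model of toluene at B3LYP-D3(BJ)/def2-SVP, in electronic energy, raises the barrier, counted from the separated molecules, by 2.2 kcal/mol.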